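`O=Cc1ccc(/[N:8]=[CH:2]/[O:5][c:6]2ccccc2)cc1`

What has to be known before any energy can mean anything? Start with what sits on the reacting atoms. N8 carries a benzene ring with a formyl group in the para position. C2 carries one hydrogen and is double-bonded to N8. O5 links C2 to C6, a carbon of an unsubstituted phenyl ring. The step to examine is `O=Cc1ccc(/[N:8]=[CH:2]/[O:5][c:6]2ccccc2)cc1>>O=Cc1ccc([N:8]([CH:2]=[O:5])[c:6]2ccccc2)cc1`.

The step drawn here, read from left to right, is a Chapman rearrangement.

Which bonds have to change? C6-N8 forms and C6-O5 breaks, so the phenyl ring passes from oxygen to nitrogen. O5-C2 rises to a double bond and C2-N8 drops to a single bond.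

How high should the climb be? The forecaster pictured the phenyl ring bound to both N8 and O5 inside a small ring. It reasoned that such a geometry could not reach the nearly linear arrangement that it mistakenly took to be preferred by substitution at an aromatic carbon, where attack in fact comes on the face of the ring and makes that carbon roughly tetrahedral. It expected the unsubstituted ring to have nothing to stabilize the negative charge arriving on it. The forecaster thought the formyl group would make N8 a weaker nucleophile. It assumed that no solvent would ease a polar transition state.

And the overall change? The forecaster reasoned that trading a carbon-oxygen single bond and a carbon-nitrogen double bond for a carbon-nitrogen single bond and a carbon-oxygen double bond would release energy. It expected the amide to lie below the reactant.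

Any number needs its terms fixed: barriers are counted from the reactant at its lowest located minimum; unless something else is named they are given in electronic energy, in the gas phase, at ωB97M-V/def2-TZVP//B3LYP-D3(BJ)/def2-SVP. The calculation arrives at a barrier of 45.4 kcal/mol in electronic energy above the reactant at its lowest located minimum at ωB97M-V/def2-TZVP//B3LYP-D3(BJ)/def2-SVP in the gas phase. The blind forecast of 38.0 kcal/mol for the barrier in electronic energy above the reactant at its lowest located minimum at ωB97M-V/def2-TZVP//B3LYP-D3(BJ)/def2-SVP in the gas phase lies 7.4 kcal/mol under the calculated value.

Does the zero matter? The path has a starting point of its own, and with it the same saddle point carries a barrier of 46.4 kcal/mol in electronic energy above the minimum at the reactant end of the path at ωB97M-V/def2-TZVP//B3LYP-D3(BJ)/def2-SVP in the gas phase.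

Can the method of the energy be trusted to leave the picture alone? That has to be tested, geometry by geometry unchanged: with the saddle point and the minima on both sides kept as optimised at B3LYP-D3(BJ)/def2-SVP, the barrier in electronic energy above the reactant at its lowest located minimum in the gas phase comes to 44.8 kcal/mol at B3LYP-D3(BJ)/def2-SVP, 45.7 kcal/mol at B3LYP/6-31G(d), 43.0 kcal/mol at B3LYP-D3(BJ)/def2-TZVP, 48.8 kcal/mol at M06-2X/def2-TZVP and 45.4 kcal/mol at ωB97M-V/def2-TZVP. How far does each one stand from the level of the geometries? Set against B3LYP-D3(BJ)/def2-SVP, B3LYP/6-31G(d)//B3LYP-D3(BJ)/def2-SVP moves the barrier, counted from the reactant at its lowest located minimum, by 0.9 kcal/mol, which counts as about the same, both in electronic energy in the gas phase. Next, set against B3LYP-D3(BJ)/def2-SVP, B3LYP-D3(BJ)/def2-TZVP//B3LYP-D3(BJ)/def2-SVP lowers the barrier, counted from the reactant at its lowest located minimum, by 1.8 kcal/mol, both in electronic energy in the gas phase. Finally, set against B3LYP-D3(BJ)/def2-SVP, M06-2X/def2-TZVP//B3LYP-D3(BJ)/def2-SVP raises the barrier, counted from the reactant at its lowest located minimum, by 4.0 kcal/mol, both in electronic energy in the gas phase.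

Where does the step lead? The path ends with a reaction energy of -15.7 kcal/mol in electronic energy between the minima at the two ends of the path at ωB97M-V/def2-TZVP//B3LYP-D3(BJ)/def2-SVP in the gas phase. The calculation also has a reaction energy of -16.8 kcal/mol in electronic energy between the minima at the two ends of the path at B3LYP-D3(BJ)/def2-SVP in the gas phase. The two species show a reaction energy of -17.3 kcal/mol in electronic energy between the separate, relaxed molecules of the two sides at ωB97M-V/def2-TZVP//B3LYP-D3(BJ)/def2-SVP in the gas phase. The blind forecast of -18.0 kcal/mol for the reaction energy in electronic energy between the separate, relaxed molecules of the two sides at ωB97M-V/def2-TZVP//B3LYP-D3(BJ)/def2-SVP in the gas phase lies 0.7 kcal/mol under the calculated value and counts as a hit.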